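Bonds to make and to cut back, by label, in `C[C:7](N)=[O:4].N/[CH:2]=[CH:6]\N>>C[C:7]1(N)[O:4][CH:2](N)[CH:6]1N`: C7-C6 and O4-C2 form, C6-C2 drops to a single bond, C7-O4 drops to a single bond. This step is classed by the bonds that change in it: a carbon-carbon bond forms, a carbon-oxygen bond forms, a carbon-carbon double bond becomes a single bond and a carbon-oxygen double bond becomes a single bond; the other members are steps that start from two molecules, taken from a public data set and computed anew, that share this pattern. The class takes in which changing bonds share an atom and leaves out all else in a structure; in size the members go up to 10 non-hydrogen atoms. The first molecule is acetamide: C7 is the carbonyl carbon, double-bonded to O4, and it carries a methyl group and an amino group. The second is an ethene drawn cis, with C2 double-bonded to C6 and each of these two carbons bearing one amino group and one hydrogen. C2 and C6 carry the same groups, so the pairing of O4 with C2 rather than with C6 gives the same constitution. At the saddle point the reacting atoms C7, O4, C2 and C6 make up a ring of four atoms. New in the product is a saturated four-membered ring, an oxetane, of one oxygen and three carbons. C7 now bears the methyl group, the amino group and two ring neighbours, while C2 and C6 each keep an amino group and a hydrogen on a ring carbon. C7 and C2 each hold an oxygen and a nitrogen on the one carbon. On geometries from B3LYP-D3(BJ)/def2-SVP throughout: electronic energies in the gas phase, with barriers from the separated molecules. Between M06-2X/def2-TZVP and ωB97M-V/def2-TZVP this step's barrier moves by -1.2 kcal/mol: from 41.8 kcal/mol to 40.6 kcal/mol. Its class, 193 steps computed alike, has a median of -1.5 kcal/mol for that change, with eight of ten from -2.3 kcal/mol to -0.9 kcal/mol: this step lies inside that span. To estimate the barrier at ωB97M-V/def2-TZVP of a next step computed alike, take its barrier at M06-2X/def2-TZVP, add the median of the class and keep 0.8 kcal/mol as allowance; eight of ten or more of the counted steps lay inside. Taken as it is, this step's barrier at M06-2X/def2-TZVP misses the one at ωB97M-V/def2-TZVP by 1.2 kcal/mol; with the median added it reads 40.3 kcal/mol and misses by 0.3 kcal/mol: within the allowance. This step belongs to the 193 steps counted.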